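`C[Si](C)(C)c1ccc[n:3]c1.[CH2:5]1[O:4][O:2]1`

The nitrogen N3 stands in a six-membered pyridine ring and carries no substituent: its two neighbours are ring carbons bearing one hydrogen each. On one side, the next ring carbon bears a trimethylsilyl group, with three methyl groups on silicon. The partner molecule is a three-membered ring of C5, O4 and O2, in which C5 is a methylene carbon with two hydrogens and O4 is joined directly to O2. The reaction as drawn is `C[Si](C)(C)c1ccc[n:3]c1.[CH2:5]1[O:4][O:2]1>>C[Si](C)(C)c1ccc[n+:3]([O-:4])c1.[CH2:5]=[O:2]`.

The step drawn here, read from left to right, is an oxidation of a pyridine at nitrogen to its N-oxide by a dioxirane.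

Which bonds change between the labelled atoms? N3-O4 forms, a new bond from the ring nitrogen to the oxygen O4. O4-O2 breaks, and O4-C5 breaks in the same step. O2-C5 rises to a double bond.

What does each reacting atom bear in the products? In `C[Si](C)(C)c1ccc[n+:3]([O-:4])c1`, N3 bears O4 beside its two ring carbons and has a formal positive charge, while O4, bonded to N3 alone, has a formal negative charge. The second product is formaldehyde, `[CH2:5]=[O:2]`, whose carbonyl group joins C5 to O2, now bonded to C5 alone.

In this class two molecules meet at the saddle point; level, geometries and harmonic frequencies: B3LYP-D3(BJ)/def2-SVP; ideal gases, 298.15 K, 1 atm each; barriers count from the separated molecules.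

From electronic to Gibbs free energy a barrier adds three changes: zero-point energy, thermal enthalpy, and entropy times minus the temperature.

The electronic barrier of this step, 8.6 kcal/mol, becomes 18.8 kcal/mol in free energy: the correction amounts to +10.2 kcal/mol.

+10.3 kcal/mol is the entropy term by itself: where two molecules moved and turned freely, one unit does so at the saddle point, and the rest has become vibration.

33 of this class's steps give a median correction of +11.9 kcal/mol; their middle four fifths span +9.9 kcal/mol to +12.5 kcal/mol; the step told here lies inside that range.

Adding 11.9 kcal/mol to the electronic barrier of each of these steps gave the one in free energy to within 2.0 kcal/mol in at least four cases in five: the margin to keep.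

The rule's answer for this step is 20.5 kcal/mol, the calculated barrier 18.8 kcal/mol; they part by 1.7 kcal/mol: inside the margin.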